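The phenyl member is drawn as `c1ccc([C:5]#[N+:8][CH2-:7])cc1.COC(=O)OC[C:9]#[CH:4]>>COC(=O)OC[C:9]1=[CH:4][C:5](c2ccccc2)=[N:8][CH2:7]1`, and the hydrogen member as `[CH:5]#[N+:8][CH2-:7].COC(=O)OC[C:9]#[CH:4]>>COC(=O)OC[C:9]1=[CH:4][CH:5]=[N:8][CH2:7]1`. Each of the two reactions drawn here, read from left to right, is a 1,3-dipolar cycloaddition of a nitrile ylide to an alkyne.

Only one thing differs between the two drawings: what is attached to C5 of the nitrile ylide, a phenyl ring in the phenyl member and a hydrogen atom in the hydrogen member. C5 is one of the atoms that takes a new bond: the change stands directly on a reacting atom. The ylide has a three-atom reacting chain of C5, N8 and C7. C5 is triply bonded to N8, which carries the formal positive charge, and C7 is a methylene end with the formal negative charge. The other molecule, identical in both members, is methyl propargyl carbonate, a terminal alkyne. Its C4 carries a hydrogen atom, and its C9 carries a methylene group bonded through oxygen to the methyl carbonate group. Two bonds form, C5-C4 and C7-C9, and none breaks. C4-C9, triple in the alkyne, is a double bond in the product, and the triple bond between C5 and N8 is also a double bond there. The new bonds close a five-membered ring of C5, N8, C7, C9 and C4, with one nitrogen atom in it. Each product carries the methyl carbonate side chain on C9; the phenyl member's product has its phenyl ring on C5, and the hydrogen member's product has a hydrogen atom there.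

Which barrier is the lower is said only for gaps over 1.0 kcal/mol; the two barriers have one kind of zero: the separated molecules; the barriers are told at B3LYP-D3(BJ)/def2-SVP, in the gas phase, all of them; both kinds of energy rest on the geometries computed at B3LYP-D3(BJ)/def2-SVP, and the harmonic frequencies are computed there too; zero-point-corrected means that the zero-point energy of the harmonic vibrations is added to the electronic energy. In electronic energy the barrier is 2.9 kcal/mol for the phenyl member and 4.4 kcal/mol for the hydrogen member: the phenyl member has the lower one, by 1.5 kcal/mol. The phenyl member's barrier stands at 3.5 kcal/mol and the hydrogen member's at 5.4 kcal/mol in the zero-point-corrected energy, a gap of 1.9 kcal/mol with the phenyl member as the lower. The barriers move by +0.6 kcal/mol for the phenyl member and by +1.0 kcal/mol for the hydrogen member between electronic energy and the zero-point-corrected energy: the gap (the hydrogen member's barrier less the phenyl member's) goes from +1.5 kcal/mol to +1.9 kcal/mol and so moves by 0.4 kcal/mol. Among 136 counted pairs that 153 reactions of the class form, a gap moves by 0.2 kcal/mol in the median where a barrier moves by 0.9 kcal/mol (sizes alone), and by 0.4 kcal/mol or less in eight pairs of ten; among the 99 pairs with a called gap in electronic energy the order is the same in the zero-point-corrected energy for 94, the other way round for none and too close to call for 5; this pair is one of those counted. For a further pair of this class, the estimate of the gap in the zero-point-corrected energy is the gap in electronic energy, to within 0.4 kcal/mol in eight cases of ten; against a gap's 0.2 kcal/mol, a barrier's own median move is 0.9 kcal/mol: twice as much or more; how true the harmonic treatment is lies outside these numbers. For this pair the gap's move is 0.4 kcal/mol: within the 0.4 kcal/mol of eight in ten; the order of the two holds, with the phenyl member the lower in electronic energy as in the zero-point-corrected energy.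

How often such an estimate holds was counted on some computed cases of the class; for further cases it may hold less often.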